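`[C-:4]#[O+:6].[H]/N=C(/N)[N:3](C)/[CH:5]=N\[H]`

C4-C5, N3-C4 and N3-C5 are the bonds to be made and broken in `[C-:4]#[O+:6].[H]/N=C(/N)[N:3](C)/[CH:5]=N\[H]>>[H]/N=C(/N)[N:3](C)[C:4](=[O:6])/[CH:5]=N\[H]`. A carbon-carbon bond forms, a carbon-nitrogen bond forms, a carbon-nitrogen bond breaks and a carbon-oxygen triple bond becomes a double bond: this step and the other members of its class, steps that start from two molecules, taken from a public data set and computed anew, share this pattern of bonds. The class takes in which changing bonds share an atom and leaves out all else in a structure; in size the members go up to 10 non-hydrogen atoms.

One molecule is carbon monoxide, in which a triple bond joins C4, with the formal negative charge, to O6, with the formal positive charge. O6 is the sole neighbour of C4. The other molecule is open-chain and carries no formal charge. It is built around N3, a nitrogen with three carbon neighbours: a methyl group, C5, and a carbon that bears an amino group and an imino group. C5 belongs to a second imino unit: it carries one hydrogen, a double bond to a nitrogen that bears a hydrogen, and its single bond to N3. In the step, N3-C5 breaks, while C4-C5 forms and N3-C4 forms. C4 is the atom shared by both new bonds, and N3 and C5 are the atoms that part. At the saddle point N3, C4 and C5 form a three-membered ring, and O6 lies outside it. In the product C4 stands between N3 and C5, with a double bond to O6, and it is the carbon of an amide group on N3.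

B3LYP-D3(BJ)/def2-SVP for energies, geometries and harmonic frequencies alike, ideal gases at 298.15 K and 1 atm each; in this class two molecules meet at the saddle point, and barriers count from the separated molecules. To the electronic barrier are added the changes in zero-point energy and thermal enthalpy and the entropy term, which is minus the temperature times the change in entropy. In free energy the barrier of this step reads 72.5 kcal/mol, in electronic energy 63.7 kcal/mol: they differ by the correction, +8.8 kcal/mol. Taken alone the entropy term amounts to +10.4 kcal/mol; joining two freely moving molecules into one unit at the saddle point trades translation and rotation for vibration. 66 steps of the class are counted: their median correction is +10.5 kcal/mol, and four of five run from +9.5 kcal/mol to +11.4 kcal/mol; this step's correction lies under that range. An estimate for a further step of the class: its electronic barrier and 10.5 kcal/mol on top, give or take 1.0 kcal/mol; at least four counted steps in five bear that out. Here: 63.7 kcal/mol plus 10.5 kcal/mol makes 74.2 kcal/mol, against 72.5 kcal/mol computed: 1.7 kcal/mol apart, outside the margin. On the same geometries the more reliable ωB97M-V/def2-TZVP gives this step an electronic barrier of 73.6 kcal/mol.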